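Student: Which bonds have to be made and broken in `C[C:8](O)=[O:9].N[N:1]=[C:3]=O>>C[C:8]1(O)[O:9][C:3](=O)[N:1]1N`, and how high is the barrier of that step?

Tutor: C8-N1 and O9-C3 are the two bonds to form; C8-O9 drops to a single bond, and N1-C3 drops to a single bond. This step is classed by the bonds that change in it: a carbon-nitrogen bond forms, a carbon-oxygen bond forms, a carbon-nitrogen double bond becomes a single bond and a carbon-oxygen double bond becomes a single bond; the other members are steps that start from two molecules, taken from a public data set and computed anew, that share this pattern. The sorting looks at the changing bonds and at which of them share an atom, at nothing beyond in the molecules; the members hold up to 9 non-hydrogen atoms. The first molecule is acetic acid, `C[C:8](=[O:9])O`. Its carboxyl carbon C8 bears a methyl group and a hydroxyl group and has a double bond to O9, the carbonyl oxygen of the acid. The second molecule is an isocyanate, `N[N:1]=[C:3]=O`, with an amino group on its nitrogen. That nitrogen, N1, has a double bond to C3, and C3 stands between N1 and a terminal oxygen, with a double bond to each. C8 and O9 come from the acid, N1 and C3 from the isocyanate, so each new bond links the two molecules. At the saddle point these reacting atoms form a ring of four atoms. The product, `C[C:8]1(O)[O:9][C:3](=O)[N:1]1N`, has a four-membered ring as its new feature: C8 now bears the methyl group, the hydroxyl group, O9 and N1; C3 is a ring carbonyl carbon between O9 and N1; N1 bears the amino group.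

The two barriers are taken from the separated molecules; one level serves throughout, B3LYP-D3(BJ)/def2-SVP, for geometries and harmonic frequencies too; free energies are for ideal gases at 1 atm each, 298.15 K; in this class two molecules meet at the saddle point. The Gibbs free energy of activation is the electronic barrier plus the changes in zero-point energy and thermal enthalpy, plus the entropy term, which is minus the temperature times the change in entropy. This step's barrier is 21.9 kcal/mol in electronic energy and 35.8 kcal/mol in free energy: a correction of +13.9 kcal/mol. The entropy term alone comes to +13.7 kcal/mol: at the saddle point two molecules move as one unit, and free motion has turned into vibration. Among 46 steps of this class the correction runs from +12.8 kcal/mol to +15.1 kcal/mol in four cases of five, with +14.1 kcal/mol as its median; the step told here lies inside that range. With 14.1 kcal/mol added, the electronic barrier met the barrier in free energy within 1.3 kcal/mol in at least four of five counted steps; the same serves for a further step of the class. The rule's answer for this step is 36.0 kcal/mol, the calculated barrier 35.8 kcal/mol; they part by 0.2 kcal/mol: inside the margin.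

How often such an estimate holds was counted on some computed cases of the class; for further cases it may hold less often.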